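The ketene `C[CH:7]=[C:5]=O` carries a methyl group and a hydrogen on C7. C7 is doubly bonded to C5, and C5 is doubly bonded to a terminal oxygen as well, which leaves C5 with no hydrogen and no carbon substituent beyond C7. The aldehyde `CC(C)(C)OC[CH:4]=[O:3]` has a hydrogen on C4 and a double bond from C4 to O3. Next to C4 stands a methylene group, and this methylene group leads through an ether oxygen to a tert-butyl group. The labelled reaction is `C[CH:7]=[C:5]=O.CC(C)(C)OC[CH:4]=[O:3]>>CC(C)(C)OC[C@@H:4]1[C@H:7](C)[C:5](=O)[O:3]1`.

Two bonds form. C7-C4 joins the substituted ketene carbon to the aldehyde carbon, and C5-O3 joins the central ketene carbon to the aldehyde oxygen. C7-C5 drops to a single bond, and C4-O3 drops to a single bond. The product is `CC(C)(C)OC[C@@H:4]1[C@H:7](C)[C:5](=O)[O:3]1`.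

Its ring has four members, three carbons and one oxygen. C5 keeps its terminal oxygen as a carbonyl group inside this ring. The methyl group remains on C7 and the tert-butoxymethyl chain remains on C4, and C7 and C4 are neighbours in the ring. Both are drawn as stereocentres.

Four bonds are therefore involved in a single reaction, and the structures leave several matters open. Where does the transition state lie? How high is the barrier? Do the two new bonds change together or one after the other? Does the path run in one stage or in several?

Charges are IAO charges and bond orders are Wiberg bond orders in the IAO basis. For the path that now follows, energies are given in electronic energy at B3LYP-D3(BJ)/def2-SVP in the gas phase, unless something else is named, and a barrier is counted from the complex of the two partners. The atoms to watch are the pair C7 and C4 and the pair C5 and O3, the ends of the two new bonds. At 3% of the stretch of the path in which the bonds change the electronic energy at B3LYP-D3(BJ)/def2-SVP in the gas phase is 15.1 kcal/mol above the complex of the two partners, with C7-C4 at 2.56 Å (bond order 0.06), C5-O3 at 2.27 Å (0.07).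

The next place to look at is the top of the climb, the saddle point between the two partners and the ring. The transition state comes at 32% of the stretch of the path in which the bonds change, and judged by how far the bond changes have come, the transition state is early. This saddle point corresponds to a barrier in electronic energy above the complex of the two partners at B3LYP-D3(BJ)/def2-SVP in the gas phase that comes to 26.2 kcal/mol. Right beside it stands a barrier in electronic energy above the complex of the two partners at ωB97M-V/def2-TZVP//B3LYP-D3(BJ)/def2-SVP in the gas phase that comes to 27.5 kcal/mol.

The two new bonds can now be taken one at a time, each with its own place in the stretch. C7-C4 reaches half of its change at 44% of the stretch of the path in which the bonds change, and C5-O3 reaches half of its change at 38% of that stretch. Is there an intermediate anywhere along this stretch? The path runs in one stage.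

The remaining place to look at is the product end, where the four-membered ring stands drawn as in the product. At 98% of the stretch of the path in which the bonds change the electronic energy at B3LYP-D3(BJ)/def2-SVP in the gas phase is 8.7 kcal/mol below the complex of the two partners, with C7-C4 at 1.60 Å (bond order 0.93), C5-O3 at 1.39 Å (0.98).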